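`C[C@@H:8]([CH:4]=[CH2:2])[O:1][C:6](C(Cl)(Cl)Cl)=[NH:7]`

What happens to N7-C2 and O1-C8 in `C[C@@H:8]([CH:4]=[CH2:2])[O:1][C:6](C(Cl)(Cl)Cl)=[NH:7]>>C/[CH:8]=[CH:4]\[CH2:2][NH:7][C:6](C(Cl)(Cl)Cl)=[O:1]`?

The step drawn here, read from left to right, is a [3,3]-sigmatropic rearrangement of an allylic imidate to an amide (the Overman type).

The bond to be made is N7-C2, and the bond to be broken is O1-C8. On the left stands the imidate `[CH2:2]=[CH:4][C@H:8](C)[O:1][C:6](=[NH:7])C(Cl)(Cl)Cl`, and on the right stands the amide `C/[CH:8]=[CH:4]\[CH2:2][NH:7][C:6](=[O:1])C(Cl)(Cl)Cl`. In the imidate, a chain of six atoms runs N7, C6, O1, C8, C4, C2, and N7-C6 and C4-C2 are the double bonds at its two ends. C6 carries the trichloromethyl group, and N7 carries one hydrogen. C8 carries a methyl group and one hydrogen and is a stereocentre as drawn. C4 carries one hydrogen, and C2 is a terminal methylene. On the product side, C6-O1 rises to a double bond, the carbonyl of the amide, and N7-C6 drops to a single bond. C8-C4 rises to a double bond, and C4-C2 drops to a single bond. This new alkene is drawn cis, with the methyl group on C8 and the carbon C2 on the same side of it. C2 is now a methylene between C4 and N7, and the stereocentre at C8 is gone from the product.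

All energies are electronic energies in the gas phase; one set of geometries, optimised at B3LYP-D3(BJ)/def2-SVP, serves both levels; a reaction energy is the difference between the reactant and the product, each at its lowest located minimum.

At B3LYP-D3(BJ)/def2-SVP this step's reaction energy is -19.2 kcal/mol; at ωB97M-V/def2-TZVP it is -15.3 kcal/mol, a shift of +3.9 kcal/mol.

Over 279 counted steps of this class, the same change of level shifts the reaction energy by +2.6 kcal/mol in the median, by +0.6 kcal/mol to +4.7 kcal/mol in eight of ten; this step is among those counted and lies inside that span.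

Given a further step of the class, its reaction energy at B3LYP-D3(BJ)/def2-SVP plus 2.6 kcal/mol stands for the one at ωB97M-V/def2-TZVP, give or take 2.1 kcal/mol (how far the span above reaches from its median); that margin is on the change of level alone.

On this step: -19.2 kcal/mol plus 2.6 kcal/mol gives -16.6 kcal/mol, against -15.3 kcal/mol at ωB97M-V/def2-TZVP; the difference, 1.3 kcal/mol, is inside the margin.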